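Read as drawn, the step is `CC[C:6](=O)[O:7]/[CH:8]=[N:3]/C>>CC[C:6](=O)[N:3](C)[CH:8]=[O:7]`. In the reactant, C6 carries an ethyl group and a carbonyl oxygen and is bonded to O7. O7 is bonded to C8, which bears one hydrogen, and C8 is double-bonded to N3, which bears a methyl group. In the product, N3 holds the methyl group, C6 and C8, and O7 is the carbonyl oxygen of a formyl group on N3. The N3-C6 bond forms and the O7-C6 bond breaks, while C8-O7 rises to a double bond and C8-N3 drops to a single bond. As drawn, from left to right, this step is a Mumm rearrangement.

From these structures one would expect the lone pair on N3 to attack C6 as O7 is released. The forecaster pictured a four-membered arrangement of N3, C8, O7 and C6. It reasoned that this geometry and the bending of N3 toward C6 would add to the barrier. It argued that the nucleophilic nitrogen, the electrophilic carbonyl and the leaving ability of O7 would keep the barrier moderate. The forecaster judged the imidate linkage of the reactant to be weakly stabilized. It expected two carbonyl groups conjugated through one nitrogen to be worth considerably more, and it concluded that the step should run clearly downhill.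

Unless something else is named, an energy here is an electronic energy at ωB97M-V/def2-TZVP on geometries from B3LYP-D3(BJ)/def2-SVP in the gas phase, and a barrier is counted from the reactant at its lowest located minimum. The calculation finds a barrier in electronic energy above the reactant at its lowest located minimum at ωB97M-V/def2-TZVP//B3LYP-D3(BJ)/def2-SVP in the gas phase that comes to 21.7 kcal/mol. The blind forecast of 28.0 kcal/mol for the barrier in electronic energy above the reactant at its lowest located minimum at ωB97M-V/def2-TZVP//B3LYP-D3(BJ)/def2-SVP in the gas phase was 6.3 kcal/mol too high.

The saddle point can then be described in other kinds of energy. Zero-point energy comes first, with a barrier in electronic energy with zero-point energy above the reactant at its lowest located minimum at ωB97M-V/def2-TZVP//B3LYP-D3(BJ)/def2-SVP in the gas phase that comes to 21.2 kcal/mol. Enthalpy gives a barrier in enthalpy above the reactant at its lowest located minimum at ωB97M-V/def2-TZVP//B3LYP-D3(BJ)/def2-SVP in the gas phase that comes to 20.8 kcal/mol. The harmonic treatment at the pressure standard state yields a barrier in free energy (harmonic, 1 atm) above the reactant at its lowest located minimum at ωB97M-V/def2-TZVP//B3LYP-D3(BJ)/def2-SVP in the gas phase that comes to 22.3 kcal/mol. The treatment of low modes after Grimme yields a barrier in free energy (low modes after Grimme, 1 atm) above the reactant at its lowest located minimum at ωB97M-V/def2-TZVP//B3LYP-D3(BJ)/def2-SVP in the gas phase that comes to 21.8 kcal/mol.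

For a dissolved species, the standard state of a free energy is the reference concentration at which that free energy is quoted. The harmonic treatment at this reference gives a barrier in free energy (harmonic, 1 M) above the reactant at its lowest located minimum at ωB97M-V/def2-TZVP//B3LYP-D3(BJ)/def2-SVP in the gas phase that comes to 22.3 kcal/mol. The Grimme treatment gives a barrier in free energy (low modes after Grimme, 1 M) above the reactant at its lowest located minimum at ωB97M-V/def2-TZVP//B3LYP-D3(BJ)/def2-SVP in the gas phase that comes to 21.8 kcal/mol.

The minimum at the reactant end of the path offers a starting point of its own. Counted from there, the saddle point stands at a barrier in electronic energy above the minimum at the reactant end of the path at ωB97M-V/def2-TZVP//B3LYP-D3(BJ)/def2-SVP in the gas phase that comes to 20.6 kcal/mol.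

Beyond the saddle point lies the product. The step delivers a reaction energy in electronic energy between the minima at the two ends of the path at ωB97M-V/def2-TZVP//B3LYP-D3(BJ)/def2-SVP in the gas phase that comes to -18.5 kcal/mol. The path also has a reaction energy in electronic energy between the minima at the two ends of the path at B3LYP-D3(BJ)/def2-SVP in the gas phase that comes to -20.4 kcal/mol. The calculation also records a reaction energy in electronic energy between the separate, relaxed molecules of the two sides at ωB97M-V/def2-TZVP//B3LYP-D3(BJ)/def2-SVP in the gas phase that comes to -19.2 kcal/mol. The blind forecast of -14.0 kcal/mol for the reaction energy in electronic energy between the separate, relaxed molecules of the two sides at ωB97M-V/def2-TZVP//B3LYP-D3(BJ)/def2-SVP in the gas phase was 5.2 kcal/mol too high.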